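Start with the groups on the reacting atoms in `C/[CH:7]=[CH:4]/N.N[C:5](=O)[CH3:1]>>C[C@@H:7]([C:5](N)=O)[C@@H:4](N)[CH3:1]`. The left molecule is an enamine: C4 and C7 are the two carbons of its double bond, C4 bears an amino group and one hydrogen, and C7 bears a methyl group and one hydrogen. The amino and methyl groups are drawn trans across C4-C7. The right molecule is acetamide: C5 is the carbonyl carbon, bearing the oxygen and an amino group, and C1 is the methyl carbon attached to it, with its three hydrogens. What is called its class here: steps of two public data sets, computed anew, whose bonds form, break and change in order between the same elements and in the same pattern as this one's.

Now the step itself, with four bonds involved, all among C1, C4, C5 and C7. C1-C5 breaks, and this is the carbon-carbon single bond of acetamide. C1-C4 forms, joining the methyl carbon of acetamide to the amino-bearing carbon of the enamine. C5-C7 forms, joining the carbonyl carbon to the methyl-bearing carbon. C4-C7 drops to a single bond. At the saddle point the reacting atoms form a ring of four atoms, running C1, C4, C7, C5 and back to C1. As drawn, the two amino groups and the carbonyl oxygen take no part in these bond changes, and no hydrogen changes its carbon. Every atom of both molecules ends up in the one product. In it, C4 bears the amino group, a hydrogen and the methyl group of C1, while C7 bears its methyl group, a hydrogen and the intact amide group around C5. Both C4 and C7 are drawn as stereocentres.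

Geometries from B3LYP-D3(BJ)/def2-SVP; on them electronic energies in the gas phase, barriers from the separated molecules. The barrier of this step: 69.4 kcal/mol at M06-2X/def2-TZVP; 68.2 kcal/mol at ωB97M-V/def2-TZVP; the move, -1.2 kcal/mol. Over 189 steps of the class, computed alike, that change has a median of +0.1 kcal/mol; its middle eight tenths run from -1.0 kcal/mol to +1.5 kcal/mol: this step lies under the lower end of that span. Between M06-2X/def2-TZVP and ωB97M-V/def2-TZVP the class's median move is small, +0.1 kcal/mol: on a next step of this class computed alike it is the allowance that counts: 1.4 kcal/mol around the barrier at M06-2X/def2-TZVP with the median added, as in eight of ten or more of these steps. For this step too the sum came within the allowance: 69.5 kcal/mol, 1.3 kcal/mol from its barrier at ωB97M-V/def2-TZVP; the allowance is the longer of the span's two sides, so a step beyond the span's nearer end can still lie within the allowance; with nothing added the two barriers lie 1.2 kcal/mol apart; this step is one of the 189 steps counted.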